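The problem as it is set: take the ring opening `N[c:4]1[nH:1][nH:5][c:6]1N>>[H]/[N:1]=[C:4](N)\[C:6](N)=[N:5]/[H]`. How high is the barrier above the reactant, and how long is N5-N1 at the transition state? The energies are electronic energies at B3LYP-D3/TZVP in the gas phase, each side as the set optimised it: the energies and the saddle point come from the RGD1 data set, which assigned the saddle point to this reaction with a trained classifier and reports no path followed from it at a DFT level. Ours are the bond orders (Wiberg, IAO basis) and the IAO charges, at B3LYP-D3(BJ)/def2-SVP on the set's geometries. The set lists the step the other way round, so the barrier at the set's level is counted from the set's energies of the saddle point and of the side told here as the reactant.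

Begin with the drawn structures. The reactant `N[c:4]1[nH:1][nH:5][c:6]1N` is a ring of four atoms: N1 and N5 are bonded to each other, each carries a hydrogen, and each is bonded to a ring carbon, N1 to C4 and N5 to C6. Both carbons carry an amino group. In the product `[H]/[N:1]=[C:4](N)\[C:6](N)=[N:5]/[H]` there is no ring. The N5-N1 bond breaks, C6-C4 drops to a single bond, and C4-N1 and C6-N5 each rise to a double bond. All four reacting atoms belong to the one small ring, so the solver has two things to decide: what the stretch of the nitrogen-nitrogen bond costs, and where on that stretch the saddle point sits.

From the structures alone the forecaster reasoned that the opening should be easy. It reasoned that a small ring gives up energy when it opens and that a single bond between two nitrogens, each with a lone pair, should be weak. The amino groups were expected to push electron density into the ring and to steady the two new double bonds of the open chain. The forecaster concluded that the product should be the much steadier side and that the breaking bond should be stretched only moderately at the saddle point. Against this it weighed a twist of the ring that would be needed for the new double bonds to form.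

Now the computed energies. The opening has a barrier above the reactant that comes to 21.3 kcal/mol. On this height: the blind forecast of 20.0 kcal/mol for the barrier was 1.3 kcal/mol too low, which counts as a hit. The balance between the two sides is a reaction energy of -63.1 kcal/mol, and closing the ring again faces a reverse barrier above the product that comes to 84.4 kcal/mol.

The second question is the geometry of the breaking bond. The optimised saddle point has an N5-N1 distance of 1.93 Å at the transition state, with a bond order of 0.72 for N5-N1. N5-N1 has made 29% of its change in bond order, and this is an early transition state. The blind forecast of 2.02 Å for N5-N1 at the transition state was 0.09 Å too long, which counts as a hit.

The answer: a barrier of 21.3 kcal/mol above the reactant at B3LYP-D3/TZVP; N5-N1 at 1.93 Å at the transition state.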